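`C/[CH:6]=[CH:5]/[CH2:8][O:3]/[CH:9]=[CH:2]\c1ccccn1>>C[C@@H:6]([CH:5]=[CH2:8])[C@H:2](c1ccccn1)[CH:9]=[O:3]` is an allyl vinyl ether with a methyl group on the allyl end and a pyridyl ring on the vinyl end; it goes to an aldehyde that keeps the pyridyl ring and has a new vinyl group. C2-C6 forms and O3-C8 breaks. At the transition state, which has come furthest: the bond between the ether oxygen and its allylic methylene carbon, or the new bond between the pyridyl-bearing carbon and the methyl-bearing carbon?

In the order reactant end of the path, transition state, product end, the bonds that change have these Wiberg orders (IAO basis, at B3LYP-D3(BJ)/def2-SVP): C2-C6 0.00, 0.24, 0.94; O3-C8 0.92, 0.32, 0.00; C9-O3 1.08, 1.46, 1.93; C8-C5 1.03, 1.46, 1.97; C2-C9 1.75, 1.42, 0.98; C5-C6 1.91, 1.48, 1.01.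

The reacting atoms form a ring of six in a chair shape at the transition state, and among the bonds that form or break the one furthest along at the transition state is O3-C8, which breaks, at 65% of its change in bond order; the one least far along is C2-C6, which forms, at 26%. O3-C8 is the link from the ether oxygen to the allylic methylene group, and C2-C6 joins the carbon next to the pyridyl ring to the carbon that holds the methyl group. A synchronicity of 1 would mean that the bonds that form or break (C2-C6 and O3-C8) have all gone through the same share of their change in bond order at the transition state; it is 0.57, and the bonds that only change their order are not counted in it. In the mode that belongs to the single imaginary frequency of 334i cm-1 at the transition state, O3-C8 has the largest share of the stretching of the two forming and breaking bonds: 60%.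

In e, and once more in the order reactant end of the path, transition state, product end, the labelled atoms bear these IAO charges, at B3LYP-D3(BJ)/def2-SVP: C2 -0.21, -0.19, -0.16; C9 0.06, 0.15, 0.27; O3 -0.33, -0.44, -0.37; C8 -0.04, -0.14, -0.29; C5 -0.17, -0.17, -0.13; C6 -0.11, -0.04, -0.08.

O3 is the ether oxygen that is drawn as the aldehyde oxygen in the product, and C8 is the methylene carbon beside it that is drawn as the end of the vinyl group. The computed charges show that on the way to the transition state O3 and C8 have become more negative by 0.11 e and 0.10 e: the two largest such shifts among the labelled atoms. The Wiberg orders of an atom's own changing bonds, summed at the reactant end of the path, then at the transition state, then at the product end: O3 (O3-C8 and C9-O3): 2.00, 1.78, 1.93, with its lowest value at the transition state; C8 (O3-C8 and C8-C5): 1.95, 1.78, 1.97, with its lowest value at the transition state.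

For this shift of the crotyl group from oxygen to carbon the calculation gives a 29.5 kcal/mol barrier in electronic energy above the reactant at its lowest located minimum at ωB97M-V/def2-TZVP//B3LYP-D3(BJ)/def2-SVP in the gas phase.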